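Let us begin with what is on the board: `c1ccc([N+:1](=[CH2:2])[O-:9])cc1.CS[C:7]#[CH:4]>>CS[C:7]1=[CH:4][CH2:2][N:1](c2ccccc2)[O:9]1`. C2 is a methylene end joined to N1, and it bears no further group. N1 carries the phenyl group and the positive formal charge, and O9 carries the negative one. Across from them, C4 bears a single hydrogen and C7 bears the methylthio group. Two bonds form, C2-C4 and O9-C7, while C2-N1 drops to a single bond and C4-C7 drops to a double bond. The product holds a ring of five atoms.

As drawn, from left to right, this step is a 1,3-dipolar cycloaddition of a nitrone to an alkyne.

What should we make of this before any calculation? The forecaster reasoned that an alkyne should overlap less well than an alkene, and that the partners should have to distort more. It expected a barrier somewhat above that of an analogous alkene. From the structures one would expect the sulfur to give only a small assist. On the energy of the whole step, the forecaster reasoned that exchanging the triple bond and the nitrone pi bond for two new sigma bonds should pay handsomely. It expected some cost from giving up the stabilised nitrone, and it still expected a clearly exothermic balance.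

We need a convention before any energy: unless something else is named, an energy here is an electronic energy at ωB97M-V/def2-TZVP on geometries from B3LYP-D3(BJ)/def2-SVP in the gas phase and a barrier is counted from the separated molecules. The climb to the saddle point is a barrier that comes to 8.6 kcal/mol in electronic energy above the separated molecules at ωB97M-V/def2-TZVP//B3LYP-D3(BJ)/def2-SVP in the gas phase. On the height of that climb, the blind forecast of 17.0 kcal/mol for the barrier in electronic energy above the separated molecules at ωB97M-V/def2-TZVP//B3LYP-D3(BJ)/def2-SVP in the gas phase was 8.4 kcal/mol too high.

Now we walk through the kinds of energy. Zero-point energy is the vibrational energy that a molecule keeps even in its lowest state. Including it brings a barrier that comes to 9.6 kcal/mol in electronic energy with zero-point energy above the separated molecules at ωB97M-V/def2-TZVP//B3LYP-D3(BJ)/def2-SVP in the gas phase. Enthalpy brings a barrier that comes to 9.3 kcal/mol in enthalpy above the separated molecules at ωB97M-V/def2-TZVP//B3LYP-D3(BJ)/def2-SVP in the gas phase. Free energy brings a barrier that comes to 21.8 kcal/mol in free energy (harmonic, 1 atm) above the separated molecules at ωB97M-V/def2-TZVP//B3LYP-D3(BJ)/def2-SVP in the gas phase. The treatment of low modes gives a barrier that comes to 22.8 kcal/mol in free energy (low modes after Grimme, 1 atm) above the separated molecules at ωB97M-V/def2-TZVP//B3LYP-D3(BJ)/def2-SVP in the gas phase. The standard state comes next, with a barrier that comes to 19.9 kcal/mol in free energy (harmonic, 1 M) above the separated molecules at ωB97M-V/def2-TZVP//B3LYP-D3(BJ)/def2-SVP in the gas phase. Its low-mode partner is a barrier that comes to 20.9 kcal/mol in free energy (low modes after Grimme, 1 M) above the separated molecules at ωB97M-V/def2-TZVP//B3LYP-D3(BJ)/def2-SVP in the gas phase.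

What about the starting point of the count? Counted from the complex of the two partners the barrier in electronic energy at B3LYP-D3(BJ)/def2-SVP in the gas phase is 8.8 kcal/mol higher than counted from the separated molecules. The depth of the complex is no sharp number here: in a double-zeta basis close partners borrow each other's basis functions, and that lowers both the complex and the transition state by a few kcal/mol against the separated molecules. Let us now take the complex as our zero. The climb from there is a barrier that comes to 14.7 kcal/mol in electronic energy above the complex of the two partners at ωB97M-V/def2-TZVP//B3LYP-D3(BJ)/def2-SVP in the gas phase. Free energy from the same zero gives a barrier that comes to 17.4 kcal/mol in free energy (harmonic, 1 atm) above the complex of the two partners at ωB97M-V/def2-TZVP//B3LYP-D3(BJ)/def2-SVP in the gas phase. The treatment of low modes gives a barrier that comes to 16.3 kcal/mol in free energy (low modes after Grimme, 1 atm) above the complex of the two partners at ωB97M-V/def2-TZVP//B3LYP-D3(BJ)/def2-SVP in the gas phase.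

Now for where the step leads. The step delivers a reaction energy of -54.7 kcal/mol in electronic energy between the separate, relaxed molecules of the two sides at ωB97M-V/def2-TZVP//B3LYP-D3(BJ)/def2-SVP in the gas phase. The blind forecast of -41.0 kcal/mol for the reaction energy in electronic energy between the separate, relaxed molecules of the two sides at ωB97M-V/def2-TZVP//B3LYP-D3(BJ)/def2-SVP in the gas phase was 13.7 kcal/mol too high. The path delivers a reaction energy of -47.7 kcal/mol in electronic energy between the minima at the two ends of the path at ωB97M-V/def2-TZVP//B3LYP-D3(BJ)/def2-SVP in the gas phase. Its counterpart is a reaction energy of -45.9 kcal/mol in electronic energy between the minima at the two ends of the path at B3LYP-D3(BJ)/def2-SVP in the gas phase.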